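`F[C:2](=[CH2:5])[CH2:3][CH2:1][C:7](F)=[CH2:8]`

A: The ring in which the bonds change holds six atoms at the saddle point, C5, C2, C3, C1, C7 and C8, and its shape there is a chair. The reaction as drawn is `F[C:2](=[CH2:5])[CH2:3][CH2:1][C:7](F)=[CH2:8]>>F[C:2]([CH2:5][CH2:8][C:7](F)=[CH2:1])=[CH2:3]`.

B: What is the reactant, read plainly?

A: The reactant is `C=C(F)CCC(=C)F`, a chain of six carbons with a double bond at each end. Its atoms run C5, C2, C3, C1, C7, C8. C2 and C7 each carry one fluorine, and C3 and C1 are the two methylene groups between them.

B: Which bond breaks?

A: C3-C1 breaks. It is the single bond that joins those two methylene groups in the middle of the chain.

B: And what forms?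

A: C5-C8 forms, between the two methylene ends. The old ends become joined and the old middle is cut, so the product is again an open chain.

B: The double bonds cannot stay where they are, then.

A: Right. C5-C2 drops to a single bond, and C2-C3 rises to a double bond. The same happens at C7: C7-C8 drops to a single bond, and C1-C7 rises to a double bond.

B: What does the product look like?

A: The product is `C=C(F)CCC(=C)F`, and its chain runs C3, C2, C5, C8, C7, C1. Fluorine stays on C2 and on C7. C3 and C1 are now the methylene ends, and C5 and C8 are the methylene pair in the middle.

B: So reactant and product are one molecule as drawn, with the labels moved.

A: Yes, this is a Cope rearrangement in which the molecule turns into itself.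

B: How high is the climb over this saddle point?

A: Energies are electronic, at B3LYP-D3(BJ)/def2-SVP; the barrier is counted from the minimum at the reactant end of the path; each number in a solvent rests on single points at the gas-phase geometries and is set against the gas phase; 0.5 kcal/mol or less counts as about the same. In the calculation the step has a barrier of 35.3 kcal/mol in the gas phase.

B: Acetonitrile lowers the barrier by 0.2 kcal/mol in the conductor-like model and lowers it by 0.7 kcal/mol in SMD: the first counts as about the same as in the gas phase.

A: Toluene lowers the barrier by 0.1 kcal/mol in the conductor-like model and lowers it by 0.5 kcal/mol in SMD: both count as about the same as in the gas phase.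

B: Between the two solvents in the conductor-like model the barrier differs by 0.1 kcal/mol, which counts as about the same.

A: Charges are IAO charges.

B: The labelled atoms are the carbons C5, C2, C3, C1, C7 and C8 of the chain as drawn, and at them C5-C8 forms, C3-C1 breaks, C2-C3 rises to a double bond, C1-C7 rises to a double bond, C5-C2 drops to a single bond and C7-C8 drops to a single bond.

A: The labelled atoms bear 0.16 e less charge, whatever its sign, at the transition state than at the reactant end of the path. Take 100 steps computed alike whose labelled atoms bear over 0.10 e less charge, signs aside, at the transition state: acetonitrile in the conductor-like model lowers the barrier in 31 of them, leaves it about the same in 36 and raises it in 33; this step is among the 36 with about the same barrier; in SMD acetonitrile lowers this step's barrier.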